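The question is which bonds change in the reaction `CO[CH:6]=[C:7]=O.CC(C)(C)OC[CH:3]=[O:8]>>CO[C@H:6]1[C:7](=O)[O:8][C@H:3]1COC(C)(C)C` and how high the barrier of this step is.

C6 bears a methoxy group and one hydrogen, and it is doubly bonded to C7. C7 carries no hydrogen: it has one double bond to C6 and a second double bond to its own oxygen. The ketene `CO[CH:6]=[C:7]=O` thus has the methoxy group on its end carbon. The aldehyde `CC(C)(C)OC[CH:3]=[O:8]` has its reacting atoms in the formyl group, where C3 bears one hydrogen and a double bond to O8. C3 also carries a methylene group, and the ether oxygen on that methylene leads to a tert-butyl group. Neither reactant contains a ring.

The product `CO[C@H:6]1[C:7](=O)[O:8][C@H:3]1COC(C)(C)C` is a lactone with a four-membered ring. Going round that ring from C6, one meets C7, O8 and C3, and C3 is bonded back to C6. Two bonds form between the reactants: C6-C3 forms between the end carbon of the ketene and the aldehyde carbon, and C7-O8 forms between the central carbon of the ketene and the aldehyde oxygen. C7 retains the double bond to its own oxygen, which is now the carbonyl oxygen of the lactone, and O8 is the ring oxygen. The methoxy group stays on C6 and the methylene group with its tert-butyl ether stays on C3, and these two ring carbons are neighbours. C6 and C3 each carry four different groups in the product, and the drawing fixes the configuration at both. Every atom of both reactants appears in the product and no hydrogen changes place, so the equation is a plain addition of the aldehyde to the ketene.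

No structure was relaxed in a solvent: each number there rests on single points at the gas-phase geometries and is set against the gas phase; energies are electronic, at B3LYP-D3(BJ)/def2-SVP, the barrier counted from the complex of the two partners; 0.5 kcal/mol or less counts as about the same. The calculation gives the step a barrier of 14.8 kcal/mol in the gas phase. Acetonitrile lowers the barrier by 0.2 kcal/mol in the conductor-like model and lowers it by 0.2 kcal/mol in SMD: both count as about the same as in the gas phase. Toluene lowers the barrier by 0.1 kcal/mol in the conductor-like model and lowers it by 0.1 kcal/mol in SMD: both count as about the same as in the gas phase. In the conductor-like model the barrier comes out about the same in acetonitrile and in toluene: 0.1 kcal/mol apart. The charges are IAO charges. As drawn, the labelled atoms are C6 and C7 of the ketene and C3 and O8 of the formyl group of the aldehyde; at them C6-C3 forms, C7-O8 forms, C6-C7 drops to a single bond and C3-O8 drops to a single bond. Signs aside, the labelled atoms bear about as much charge at the transition state as at the reactant end of the path. Take 100 steps computed alike whose labelled atoms bear about as much charge, signs aside, at the transition state: acetonitrile in the conductor-like model lowers the barrier in 46 of them, leaves it about the same in 36 and raises it in 18; this step is among the 36 with about the same barrier; in SMD acetonitrile leaves this step's barrier about the same.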